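Which bonds have to be made and broken in `C[O:5][CH2:4][C:6](C)(N)[CH:7](C)C>>C[O:5][C:6](C)(N)[CH2:4][CH:7](C)C`, and what do two kinds of calculation say about the barrier of that step?

This step is classed by the bonds that change in it: a carbon-carbon bond forms, a carbon-oxygen bond forms, a carbon-carbon bond breaks and a carbon-oxygen bond breaks; the other members are steps that start from one molecule, taken from two public data sets and computed anew, that share this pattern. Membership goes by the changing bonds and by which of them share an atom, not by what else the molecule bears; the largest member has 10 non-hydrogen atoms.

C7-C4 forms, C6-O5 forms, C6-C7 breaks and C4-O5 breaks. Take the reactant first, `C[O:5][CH2:4][C:6](C)(N)[CH:7](C)C`, an open chain with no formal charge on any atom. O5 is the oxygen of a methoxy group, bonded to its methyl carbon and to the methylene carbon C4. C4 is bonded to C6, a carbon that bears no hydrogen: its four neighbours are C4, C7, a methyl group and an amino group. C7 is the methine carbon of an isopropyl group, with one hydrogen and two methyl groups. The changing bonds link just the atoms C4, O5, C6 and C7. At the saddle point the reacting atoms form a ring of four atoms. The product is `C[O:5][C:6](C)(N)[CH2:4][CH:7](C)C`, again an open chain with the same atoms. C6 now bears the methoxy group beside its methyl and amino groups and C4, and C4 now bears C6, C7 and two hydrogens.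

Electronic energies in the gas phase, barriers from the minimum at the reactant end of the path; both levels on geometries from B3LYP-D3(BJ)/def2-SVP. This step's barrier reads 82.3 kcal/mol at B3LYP-D3(BJ)/def2-SVP and 88.0 kcal/mol at ωB97M-V/def2-TZVP, a move by +5.7 kcal/mol. For that change the class's median is +4.9 kcal/mol over 95 steps computed alike; eight of ten lie between +1.5 kcal/mol and +8.1 kcal/mol; this step lies inside that span. For a next step of this class computed alike, add the class's median to its barrier at B3LYP-D3(BJ)/def2-SVP and allow 3.4 kcal/mol either way for the barrier at ωB97M-V/def2-TZVP: eight of ten or more of the counted steps lay inside. With nothing added this step's barriers at B3LYP-D3(BJ)/def2-SVP and at ωB97M-V/def2-TZVP lie 5.7 kcal/mol apart; the class's median added gives a sum of 87.2 kcal/mol, 0.8 kcal/mol away: within the allowance. This step is itself among the 95 steps counted.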